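The diene `C/[CH:5]=[CH:3]/[CH:2]=[CH2:8]` carries a methyl group on C5, and its other end, C8, is a bare methylene. The aldehyde `Fc1ccccc1C[CH:4]=[O:9]` has C4 double-bonded to O9, and next to C4 stands a methylene that leads to a benzene ring with a fluorine beside the point of attachment. As drawn, the two give `C[C@@H:5]1[CH:3]=[CH:2][CH2:8][C@@H:4](Cc2ccccc2F)[O:9]1`. As drawn, from left to right, this step is a hetero-Diels-Alder reaction of a diene with a heterodienophile. Two bonds form, C8-C4 and C5-O9. C4-O9 drops to a single bond, as do C8-C2 and C3-C5, and C2-C3 rises to a double bond. The product ring has six atoms, with the methyl group on C5 and the side chain with the fluorinated benzene ring on C4, and O9 lies between these two carbons.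

How high does the path climb on the way to that ring? Which number deserves the name barrier, when one saddle point can be quoted in several kinds of energy? And from which starting point is the climb counted?

Start with the bare electronic energy. Throughout, the level is ωB97M-V/def2-TZVP//B3LYP-D3(BJ)/def2-SVP in the gas phase, the energies are given in electronic energy and a barrier is counted from the separated molecules, unless something else is named. The transition state computed for this step is the exo one; the endo one lies lower in energy. For this step the calculation finds a 21.3 kcal/mol barrier above the separated molecules, in electronic energy at ωB97M-V/def2-TZVP//B3LYP-D3(BJ)/def2-SVP in the gas phase. Zero-point energy comes in first, and the step then stands at a 23.7 kcal/mol barrier above the separated molecules, in electronic energy with zero-point energy at ωB97M-V/def2-TZVP//B3LYP-D3(BJ)/def2-SVP in the gas phase. Enthalpy is the next kind, with a 22.6 kcal/mol barrier above the separated molecules, in enthalpy at ωB97M-V/def2-TZVP//B3LYP-D3(BJ)/def2-SVP in the gas phase.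

The free energy of activation is the free-energy difference between the saddle point and the starting point of the count, the quantity that sets the rate of a step. Its first version gives a 37.0 kcal/mol barrier above the separated molecules, in free energy (harmonic, 1 atm) at ωB97M-V/def2-TZVP//B3LYP-D3(BJ)/def2-SVP in the gas phase. The treatment of the low modes brings a 37.9 kcal/mol barrier above the separated molecules, in free energy (low modes after Grimme, 1 atm) at ωB97M-V/def2-TZVP//B3LYP-D3(BJ)/def2-SVP in the gas phase. The standard state is the last setting, and the harmonic version there comes to a 35.2 kcal/mol barrier above the separated molecules, in free energy (harmonic, 1 M) at ωB97M-V/def2-TZVP//B3LYP-D3(BJ)/def2-SVP in the gas phase. The version with the low modes treated comes to a 36.0 kcal/mol barrier above the separated molecules, in free energy (low modes after Grimme, 1 M) at ωB97M-V/def2-TZVP//B3LYP-D3(BJ)/def2-SVP in the gas phase.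

Every one of these numbers is counted from the separated molecules. The two molecules can also sit together as a complex at the reactant end of the path, and that minimum is a second zero. From the complex, the calculation has a 25.0 kcal/mol barrier above the complex of the two partners, in electronic energy at ωB97M-V/def2-TZVP//B3LYP-D3(BJ)/def2-SVP in the gas phase. The same zero gives a 28.7 kcal/mol barrier above the complex of the two partners, in free energy (harmonic, 1 M) at ωB97M-V/def2-TZVP//B3LYP-D3(BJ)/def2-SVP in the gas phase. Counted from the complex of the two partners the barrier in electronic energy at B3LYP-D3(BJ)/def2-SVP in the gas phase is 6.1 kcal/mol higher than counted from the separated molecules. One caution: in a basis of this size each partner borrows the other's basis functions once the two are close, which lowers the complex and the transition state by a few kcal/mol against the separated molecules (basis-set superposition).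

The step shows a reaction energy that comes to -21.9 kcal/mol between the minima at the two ends of the path, in electronic energy at B3LYP-D3(BJ)/def2-SVP in the gas phase. The ring closure has a reaction energy that comes to -25.0 kcal/mol between the minima at the two ends of the path, in electronic energy at ωB97M-V/def2-TZVP//B3LYP-D3(BJ)/def2-SVP in the gas phase.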